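`CN(C)[C:8]([O:5][CH2:3]/[CH:4]=[CH:6]/C)=[S:9]`

The step starts at C8, which carries a dimethylamino group, a double bond to S9 and a single bond to O5, and O5 in turn carries the methylene carbon C3 of an unsaturated chain: `CN(C)[C:8]([O:5][CH2:3]/[CH:4]=[CH:6]/C)=[S:9]>>CN(C)[C:8](=[O:5])[S:9][C@@H:6](C)[CH:4]=[CH2:3]`. C3 is bonded to C4, and C4 is joined by a double bond to C6, which bears a methyl group. On the right of the arrow, the methyl-bearing C6 is bonded to S9, and C3 and C4 form a vinyl end.

As drawn, from left to right, this step is a [3,3] rearrangement of an O-allylic thiono compound to the S-allylic thiolo compound, drawn as one step.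

As drawn, S9-C6 forms and O5-C3 breaks in the same step. C8-O5 rises to a double bond, S9-C8 drops to a single bond, C3-C4 rises to a double bond and C4-C6 drops to a single bond. At the saddle point of the calculation, the reacting atoms form a ring of six atoms, in the chair shape.

How high does that saddle point stand above the reactant? What number does it carry in each kind of energy, and what number at each level of theory on the same structures?

Unless something else is named, barriers are counted from the reactant at its lowest located minimum and given in electronic energy, in the gas phase, at ωB97M-V/def2-TZVP//B3LYP-D3(BJ)/def2-SVP. Starting from the bare electronic energy, the calculation finds a 31.8 kcal/mol barrier at ωB97M-V/def2-TZVP//B3LYP-D3(BJ)/def2-SVP in the gas phase, in electronic energy, above the reactant at its lowest located minimum. With zero-point energy included, the same saddle point carries a 30.1 kcal/mol barrier at ωB97M-V/def2-TZVP//B3LYP-D3(BJ)/def2-SVP in the gas phase, in electronic energy with zero-point energy, above the reactant at its lowest located minimum. For this kind of energy, at B3LYP-D3(BJ)/def2-SVP in the gas phase, electronic energy with zero-point energy in place of electronic energy lowers the barrier, counted from the reactant at its lowest located minimum, by 1.7 kcal/mol.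

The enthalpy of activation is the heat content of the transition state minus that of the reactant, with vibrational and thermal terms included in both. In enthalpy, the saddle point carries a 29.8 kcal/mol barrier at ωB97M-V/def2-TZVP//B3LYP-D3(BJ)/def2-SVP in the gas phase, in enthalpy, above the reactant at its lowest located minimum. Here too, at B3LYP-D3(BJ)/def2-SVP in the gas phase, enthalpy in place of electronic energy lowers the barrier, counted from the reactant at its lowest located minimum, by 2.0 kcal/mol.

With the harmonic treatment of the vibrations, the calculation arrives at a 31.3 kcal/mol barrier at ωB97M-V/def2-TZVP//B3LYP-D3(BJ)/def2-SVP in the gas phase, in free energy (harmonic, 1 atm), above the reactant at its lowest located minimum. At B3LYP-D3(BJ)/def2-SVP in the gas phase, free energy (harmonic, 1 atm) in place of electronic energy moves the barrier, counted from the reactant at its lowest located minimum, by 0.5 kcal/mol: the two values count as about the same. Treating the low modes after Grimme gives a 30.7 kcal/mol barrier at ωB97M-V/def2-TZVP//B3LYP-D3(BJ)/def2-SVP in the gas phase, in free energy (low modes after Grimme, 1 atm), above the reactant at its lowest located minimum.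

The standard state is the remaining choice. With it changed, the two free energies are a 31.3 kcal/mol barrier at ωB97M-V/def2-TZVP//B3LYP-D3(BJ)/def2-SVP in the gas phase, in free energy (harmonic, 1 M), above the reactant at its lowest located minimum and a 30.7 kcal/mol barrier at ωB97M-V/def2-TZVP//B3LYP-D3(BJ)/def2-SVP in the gas phase, in free energy (low modes after Grimme, 1 M), above the reactant at its lowest located minimum. At B3LYP-D3(BJ)/def2-SVP in the gas phase, free energy (harmonic, 1 M) in place of electronic energy moves the barrier, counted from the reactant at its lowest located minimum, by 0.5 kcal/mol: the two values count as about the same.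

What happens when the structures stay and only the method behind the energy changes? Keeping the structures of the saddle point and of the minima on both sides as B3LYP-D3(BJ)/def2-SVP gave them, the barrier in electronic energy above the reactant at its lowest located minimum in the gas phase is 26.5 kcal/mol at B3LYP-D3(BJ)/def2-SVP, 29.5 kcal/mol at PBE0-D3(BJ)/def2-SVP, 31.9 kcal/mol at ωB97X-D/def2-TZVP and 31.8 kcal/mol at ωB97M-V/def2-TZVP. Going from B3LYP-D3(BJ)/def2-SVP to PBE0-D3(BJ)/def2-SVP//B3LYP-D3(BJ)/def2-SVP, in electronic energy in the gas phase, raises the barrier, counted from the reactant at its lowest located minimum, by 3.0 kcal/mol, and going from B3LYP-D3(BJ)/def2-SVP to ωB97X-D/def2-TZVP//B3LYP-D3(BJ)/def2-SVP, in electronic energy in the gas phase, raises the barrier, counted from the reactant at its lowest located minimum, by 5.4 kcal/mol.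

The step leads to the thiolo compound `C=C[C@H](C)SC(=O)N(C)C`. The path shows a -9.5 kcal/mol reaction energy at B3LYP-D3(BJ)/def2-SVP in the gas phase, in electronic energy, between the minima at the two ends of the path. It also shows a -11.1 kcal/mol reaction energy at ωB97M-V/def2-TZVP//B3LYP-D3(BJ)/def2-SVP in the gas phase, in electronic energy, between the minima at the two ends of the path.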